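Let us begin with what the forecaster could see and what it could not. It had the drawn structures on the board, the bonds that change, the level and the medium, and the questions put to it. It had no number from the calculation: no energy, no distance, no bond order. So we stand where it stood, and we read the molecule for ourselves.

Here is the step as drawn: `C[C:9]#[C:8][C:3](C)(C)[O:6][S:1]C>>C[C:9](=[C:8]=[C:3](C)C)[S@:1](C)=[O:6]`.

As drawn, from left to right, this step is a [2,3]-sigmatropic rearrangement of a propargylic sulfenate to an allenyl sulfoxide.

Let us walk along the reactant. C9 carries a methyl group and is triply bonded to C8. C8 is joined to C3, and C3 carries two methyl groups and O6. O6 is joined to S1, and S1 carries a methyl group of its own. Now the product side. S1 is bonded to C9 and doubly bonded to O6, and it keeps its methyl group. C3 is doubly bonded to C8, and C8 is doubly bonded to C9, which gives the allene unit. Two bonds carry the change as drawn: C9-S1 forms and C3-O6 breaks. Counting from S1 through O6, C3 and C8 to C9 gives the five reacting atoms, and the contact between C9 and S1 closes them into a ring.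

What would somebody with only this drawing say? The forecaster reasoned that nothing charged needed to form along the way. It thought, probably mistakenly, that the electron pair of the carbon-oxygen bond would slide toward the alkyne as that bond stretched; in the usual picture that pair goes to the oxygen. It reasoned that the two methyl groups on C3 made that bond tertiary and weak. The forecaster concluded that the climb should be rather easy, and it guessed a figure for the barrier in free energy. It argued that the alkyne could reorganize only once the carbon-oxygen bond had stretched, and it guessed a length for that bond at the transition state. It expected the forming carbon-sulfur bond to be still long at that point, and it guessed a length for that bond too. The forecaster pictured the transition state as central overall.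

Now we turn to the calculation and go through it item by item. The path has a single stage. We take the bond that breaks and read its distance at two points. The optimised structures have a C3-O6 distance of 1.45 Å at the reactant end of the path and a C3-O6 distance of 2.00 Å at the transition state. The forecast of 2.05 Å for C3-O6 is 0.05 Å longer than the calculated value and counts as a hit.

Now the bond that forms, where S1 meets C9. Here the calculation has a C9-S1 distance of 1.86 Å at the product end of the path and a C9-S1 distance of 2.37 Å at the transition state. As for this contact, the forecast of 2.45 Å for C9-S1 is 0.08 Å longer than the calculated value and counts as a hit.

Distances tell us where the atoms are, so we also ask how the bonding is shared out. The bond orders are of Wiberg's kind, in the IAO basis and the charges are IAO charges, at B3LYP-D3(BJ)/def2-SVP. For the two drawn changes, the structure has C9-S1 with a bond order of 0.34 at the transition state and C3-O6 with a bond order of 0.37. Elsewhere in the ring, the calculation shows C8-C3 with a bond order of 1.38, O6-S1 with a bond order of 1.14 and C9-C8 with a bond order of 2.34. How far has each drawn change travelled? C9-S1 has covered 44% of the way to its product bond order, and C3-O6 has covered 60% of the way to its product bond order. On average the two forming and breaking bonds stand at 52% of their change in bond order. On the overall look of the saddle point, the blind forecast that the transition state would be central holds: the saddle point is central.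

Next we compare the sulfur and the oxygen at two points of the path. At sulfur the calculation places S1 with a charge of 0.32 e at the reactant end of the path beside S1 with a charge of 0.66 e at the transition state. At oxygen we find O6 with a charge of -0.51 e at the reactant end of the path and O6 with a charge of -0.70 e at the transition state.

That leaves the energies, which the board has kept for the end. We fix how to read them as we write them up: unless the sentence names something else, read every energy as free energy (low modes after Grimme, 1 M) at ωB97M-V/def2-TZVP on geometries from B3LYP-D3(BJ)/def2-SVP in the gas phase and every barrier as measured from the minimum at the reactant end of the path. Comparing the two ends, we note a -0.4 kcal/mol reaction energy at ωB97M-V/def2-TZVP//B3LYP-D3(BJ)/def2-SVP in the gas phase, in free energy (low modes after Grimme, 1 M), between the minima at the two ends of the path. The height of the saddle point is the quantity we came for, and the calculation gives a barrier of 21.4 kcal/mol at ωB97M-V/def2-TZVP//B3LYP-D3(BJ)/def2-SVP in the gas phase, in free energy (low modes after Grimme, 1 M), above the minimum at the reactant end of the path. The blind forecast of 18.0 kcal/mol for the barrier in free energy (low modes after Grimme, 1 M) above the minimum at the reactant end of the path at ωB97M-V/def2-TZVP//B3LYP-D3(BJ)/def2-SVP in the gas phase lies 3.4 kcal/mol under the calculated value.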